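How high is the barrier of this step, when I keep meeting several numbers for one and the same saddle point?

Let us start with the drawing, because everything else grows from it: `FC(F)[CH2:8][OH:4].CC(C)(C)C[CH:9]=[O:7]>>FC(F)[CH:8]=[O:4].CC(C)(C)C[CH2:9][OH:7]`. On the left, C8 carries the hydroxyl oxygen O4, the hydrogen H8 and one further hydrogen, and it stands next to a difluoromethyl group. In the other partner, C9 is the carbonyl carbon, doubly bonded to O7. It carries one hydrogen and stands next to a methylene group that leads to a tert-butyl group.

The step drawn here, read from left to right, is an uncatalysed transfer of two hydrogens from an alcohol to a carbonyl group.

Now read off what has to change. H8-C8 breaks and H8-C9 forms. O4-H4 breaks and H4-O7 forms. C8-O4 rises to a double bond, and C9-O7 drops to a single bond.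

Three questions are open. How high does the saddle point of this step stand? From which starting point is that height counted? And what becomes of the number when the structures stay and the method of the energy changes?

Every energy needs a convention, so we fix one now. Unless something else is named, barriers are counted from the separated molecules and given in electronic energy, in the gas phase, at ωB97M-V/def2-TZVP//B3LYP-D3(BJ)/def2-SVP.

For this pair of molecules, the calculation finds a barrier that comes to 32.4 kcal/mol above the separated molecules, in electronic energy at ωB97M-V/def2-TZVP//B3LYP-D3(BJ)/def2-SVP in the gas phase.

Let us turn to the starting point. The two partners also form a complex, and that minimum offers a second zero. The same saddle point then carries a barrier that comes to 39.7 kcal/mol above the complex of the two partners, in electronic energy at ωB97M-V/def2-TZVP//B3LYP-D3(BJ)/def2-SVP in the gas phase.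

How far apart do the two zeros lie with the method that produced the geometries?

Counted from the complex of the two partners the barrier in electronic energy at B3LYP-D3(BJ)/def2-SVP in the gas phase is 11.3 kcal/mol higher than counted from the separated molecules. The depth of the complex is no sharp number here: in a double-zeta basis close partners borrow each other's basis functions, and that lowers both the complex and the transition state by a few kcal/mol against the separated molecules.

Now leave the starting point alone and take up the third question. The structures stay exactly as they are, and only the method of the energy is exchanged.

Side by side, the barrier in electronic energy above the separated molecules in the gas phase, always with the saddle point and the minima on both sides as optimised at B3LYP-D3(BJ)/def2-SVP, comes to 23.3 kcal/mol at B3LYP-D3(BJ)/def2-SVP, 26.8 kcal/mol at B3LYP-D3(BJ)/6-31G(d), 21.2 kcal/mol at PBE0-D3(BJ)/def2-SVP, 31.8 kcal/mol at ωB97X-D/6-311+G(d,p) and 32.4 kcal/mol at ωB97M-V/def2-TZVP.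

Each of these can be set against the method of the geometries. For the smaller basis set of the same functional, from B3LYP-D3(BJ)/def2-SVP to B3LYP-D3(BJ)/6-31G(d)//B3LYP-D3(BJ)/def2-SVP the barrier, counted from the separated molecules, rises by 3.5 kcal/mol; both barriers are in electronic energy in the gas phase. A change of functional on the same basis set is the next comparison: from B3LYP-D3(BJ)/def2-SVP to PBE0-D3(BJ)/def2-SVP//B3LYP-D3(BJ)/def2-SVP the barrier, counted from the separated molecules, falls by 2.1 kcal/mol; both barriers are in electronic energy in the gas phase. The last comparison changes functional and basis set at once: from B3LYP-D3(BJ)/def2-SVP to ωB97X-D/6-311+G(d,p)//B3LYP-D3(BJ)/def2-SVP the barrier, counted from the separated molecules, rises by 8.5 kcal/mol; both barriers are in electronic energy in the gas phase.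

Where does the step lead, once both hydrogens have crossed?

The path has a reaction energy that comes to 10.3 kcal/mol between the minima at the two ends of the path, in electronic energy at ωB97M-V/def2-TZVP//B3LYP-D3(BJ)/def2-SVP in the gas phase.

The geometry's own method gives a reaction energy that comes to 9.1 kcal/mol between the minima at the two ends of the path, in electronic energy at B3LYP-D3(BJ)/def2-SVP in the gas phase.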